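Two bonds have to be made in `COC(=O)C[C:8]#[N+:6][S-:1].[CH2:7]=[O:2]>>COC(=O)C[C:8]1=[N:6][S:1][O:2][CH2:7]1`: C8-C7 and S1-O2. Nothing is drawn as broken outright, yet two existing bonds are drawn differently on the two sides. C7-O2 drops to a single bond, and C8-N6 is drawn triple on the left and double on the right. In `COC(=O)C[C:8]#[N+:6][S-:1]` the atoms C8, N6 and S1 are bonded in sequence, with a formal plus charge on N6 and a formal minus charge on S1. The side chain with the ester group stays on C8. The partner `[CH2:7]=[O:2]` brings C7 and O2. C7 bonds to C8 and O2 bonds to S1, so a ring closes through N6. The ring of `COC(=O)C[C:8]1=[N:6][S:1][O:2][CH2:7]1` has five members: C8, N6, S1, O2 and C7.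

The step drawn here, read from left to right, is a 1,3-dipolar cycloaddition of a nitrile sulfide to a carbonyl group. This way round is one of two ways in which these two partners could add; calculation alone does not settle which way such partners take in an experiment.

The saddle point and the minima on both sides were optimised at B3LYP-D3(BJ)/def2-SVP in gas phase. Every other level named below is a single point on those geometries. How high is the barrier to this step, and how far does that number differ from one level to another? How much energy lies between the two sides at each level? What follows is electronic energy at B3LYP-D3(BJ)/def2-SVP in the gas phase, with each barrier counted from the separated molecules, wherever nothing else is named.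

The calculation starts from a barrier of 9.1 kcal/mol at B3LYP-D3(BJ)/def2-SVP in the gas phase, in electronic energy, above the separated molecules. With the name of the functional kept and the basis set changed, the same geometries carry a barrier of 11.3 kcal/mol at B3LYP-D3(BJ)/def2-TZVP//B3LYP-D3(BJ)/def2-SVP in the gas phase, in electronic energy, above the separated molecules. One more level in that family yields a barrier of 15.0 kcal/mol at B3LYP/6-31G(d)//B3LYP-D3(BJ)/def2-SVP in the gas phase, in electronic energy, above the separated molecules. A second functional enters with a barrier of 14.9 kcal/mol at M06-2X/6-31G(d)//B3LYP-D3(BJ)/def2-SVP in the gas phase, in electronic energy, above the separated molecules. On its other basis set, that functional gives a barrier of 15.6 kcal/mol at M06-2X/6-311+G(d,p)//B3LYP-D3(BJ)/def2-SVP in the gas phase, in electronic energy, above the separated molecules. The remaining functional in the set returns a barrier of 15.1 kcal/mol at ωB97X-D/6-311+G(d,p)//B3LYP-D3(BJ)/def2-SVP in the gas phase, in electronic energy, above the separated molecules.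

Now the reaction energies, taken in the same sequence. The geometry's own level gives a reaction energy of -22.6 kcal/mol at B3LYP-D3(BJ)/def2-SVP in the gas phase, in electronic energy, between the separate, relaxed molecules of the two sides. The first of the other levels comes to a reaction energy of -24.0 kcal/mol at B3LYP-D3(BJ)/def2-TZVP//B3LYP-D3(BJ)/def2-SVP in the gas phase, in electronic energy, between the separate, relaxed molecules of the two sides. The next one yields a reaction energy of -18.6 kcal/mol at B3LYP/6-31G(d)//B3LYP-D3(BJ)/def2-SVP in the gas phase, in electronic energy, between the separate, relaxed molecules of the two sides. The second functional appears with a reaction energy of -28.2 kcal/mol at M06-2X/6-31G(d)//B3LYP-D3(BJ)/def2-SVP in the gas phase, in electronic energy, between the separate, relaxed molecules of the two sides. Its other basis set gives a reaction energy of -24.3 kcal/mol at M06-2X/6-311+G(d,p)//B3LYP-D3(BJ)/def2-SVP in the gas phase, in electronic energy, between the separate, relaxed molecules of the two sides. The remaining functional returns a reaction energy of -23.7 kcal/mol at ωB97X-D/6-311+G(d,p)//B3LYP-D3(BJ)/def2-SVP in the gas phase, in electronic energy, between the separate, relaxed molecules of the two sides.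

What remains is the question of how large each shift is against the geometry's own level, for the barrier alone and in the sequence used so far. For the change of basis set, from B3LYP-D3(BJ)/def2-SVP to B3LYP-D3(BJ)/def2-TZVP//B3LYP-D3(BJ)/def2-SVP the barrier, counted from the separated molecules, rises by 2.2 kcal/mol; both barriers are in electronic energy in the gas phase. For the next level in that family, from B3LYP-D3(BJ)/def2-SVP to B3LYP/6-31G(d)//B3LYP-D3(BJ)/def2-SVP the barrier, counted from the separated molecules, rises by 5.9 kcal/mol; both barriers are in electronic energy in the gas phase. Turning to the second functional, from B3LYP-D3(BJ)/def2-SVP to M06-2X/6-31G(d)//B3LYP-D3(BJ)/def2-SVP the barrier, counted from the separated molecules, rises by 5.8 kcal/mol; both barriers are in electronic energy in the gas phase. On its other basis set, from B3LYP-D3(BJ)/def2-SVP to M06-2X/6-311+G(d,p)//B3LYP-D3(BJ)/def2-SVP the barrier, counted from the separated molecules, rises by 6.5 kcal/mol; both barriers are in electronic energy in the gas phase. For the remaining functional, from B3LYP-D3(BJ)/def2-SVP to ωB97X-D/6-311+G(d,p)//B3LYP-D3(BJ)/def2-SVP the barrier, counted from the separated molecules, rises by 6.0 kcal/mol; both barriers are in electronic energy in the gas phase.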